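What does swapping the aryl group on silicon do to this shift of silicon from carbon to nitrogen?

Let us begin with the drawing. Take the 2-methoxyphenyl member as drawn: `COc1ccccc1[SiH2:8][CH2:4][C:5]#[N:2]>>COc1ccccc1[SiH2:8][N:2]=[C:5]=[CH2:4]`. Its partner is the reactant `[N:2]#[C:5][CH2:4][SiH2:8]c1cc(F)cc(F)c1`, the 3,5-difluorophenyl member. In both, Si8 carries two hydrogens, an aryl ring and the methylene carbon C4. C4 is joined to C5, and C5 is tied to N2 by a triple bond. In the product, Si8 sits on N2, and N2, C5 and C4 form a chain with two double bonds. So Si8-N2 forms and Si8-C4 breaks.

The one change stands directly on Si8, the atom that gains one bond and loses another. The 2-methoxyphenyl ring has its methoxy group on the carbon next to the one joined to Si8. The 3,5-difluorophenyl ring has two fluorines, neither of them next to that carbon.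

The forecaster pictured Si8 bonded to both C4 and N2 in the transition state. It reasoned that the electron-poor fluorinated ring would pull density away from silicon and help it accept the extra bond. The forecaster thought that the methoxy group would feed density into the ring and leave silicon less electrophilic. It argued that the oxygen would give only limited help, because any contact with silicon would already be available in the reactant. The forecaster expected the 3,5-difluorophenyl member to have the lower barrier, and it guessed a size for the gap.

For the energies, unless the sentence names something else, read every energy as electronic energy at ωB97M-V/def2-TZVP on geometries from B3LYP-D3(BJ)/def2-SVP in the gas phase and every barrier as measured from the reactant at its lowest located minimum. The blind forecast that the 3,5-difluorophenyl member would have the lower barrier holds: the barrier in electronic energy above the reactant at its lowest located minimum at ωB97M-V/def2-TZVP//B3LYP-D3(BJ)/def2-SVP in the gas phase for the 2-methoxyphenyl member, 56.0 kcal/mol, is higher than that for the 3,5-difluorophenyl member, 51.3 kcal/mol. On the size of the gap, the blind forecast of 2.0 kcal/mol for the gap by which the 3,5-difluorophenyl member would lie below the other, both barriers taken in electronic energy above the reactant at its lowest located minimum at ωB97M-V/def2-TZVP//B3LYP-D3(BJ)/def2-SVP in the gas phase, came out 2.7 kcal/mol too small. In the calculation, the barrier in electronic energy above the reactant at its lowest located minimum at ωB97M-V/def2-TZVP//B3LYP-D3(BJ)/def2-SVP in the gas phase of the 3,5-difluorophenyl member lies 4.7 kcal/mol below that of the 2-methoxyphenyl member.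

Now look at the two transition states, one bond at a time. The bond to ask about is the new one, Si8-N2, on the atom that carries the aryl group. Si8-N2 at the transition state of the 3,5-difluorophenyl member, 2.19 Å, is shorter than that bond at the transition state of the 2-methoxyphenyl member, 2.26 Å.

Then comes the breaking bond, Si8-C4, and with it the question of how far each bond has come. One word on terms: by bond order is meant the Wiberg bond order in the IAO basis, at B3LYP-D3(BJ)/def2-SVP. The two members are about the same in the Si8-C4 distance, the share of its change in bond order that Si8-N2 has made and the share of its change in bond order that Si8-C4 has made, all at the transition state. Inside each member, Si8-C4 is further along than Si8-N2 at the transition state of the 2-methoxyphenyl member, and at the transition state of the 3,5-difluorophenyl member, Si8-N2 is less advanced than Si8-C4. As for the position on the path, the transition state is central in both members.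

Where does the step end? The 2-methoxyphenyl member comes to the product `C=C=N[SiH2]c1ccccc1OC` with a reaction energy for the 2-methoxyphenyl member of 10.8 kcal/mol in electronic energy between the reactant and the product, each at its lowest located minimum at ωB97M-V/def2-TZVP//B3LYP-D3(BJ)/def2-SVP in the gas phase. The 3,5-difluorophenyl member shows a reaction energy for the 3,5-difluorophenyl member of 9.8 kcal/mol in electronic energy between the reactant and the product, each at its lowest located minimum at ωB97M-V/def2-TZVP//B3LYP-D3(BJ)/def2-SVP in the gas phase.

Does the Si8-N2 distance go along with the barrier here?

In this pair the lower barrier in electronic energy above the reactant at its lowest located minimum at ωB97M-V/def2-TZVP//B3LYP-D3(BJ)/def2-SVP in the gas phase goes with the shorter Si8-N2 distance at the transition state.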